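The bonds to be made and broken are read from the drawing `C=C/[C:2](NC(=O)OC)=[CH:9]\[CH:4]=[CH:3]/[CH3:5]>>C=C[C@H:2](NC(=O)OC)/[CH:9]=[CH:4]\[CH:3]=[CH2:5]`: H5-C2 forms and H5-C5 breaks. The hydrogen H5 starts on the terminal methyl carbon C5 and ends on C2, the carbon that carries the nitrogen of the carbamate group and the vinyl group. Between those two atoms runs the chain C2, C9, C4, C3, C5, and the drawn bonds along it change as well. C5-C3 rises to a double bond and C4-C9 rises to a double bond, while C3-C4 drops to a single bond and C9-C2 drops to a single bond. C2 turns from a doubly bonded carbon into a carbon with four single bonds, and it is a stereocentre in the product as drawn. As drawn, from left to right, this step is a [1,5]-sigmatropic hydrogen shift.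

The saddle point and the minima on both sides were optimised at B3LYP-D3(BJ)/def2-SVP, and each further level discussed below is a single point on those structures. What this case can show is confined to two questions. How high is the barrier of this one saddle point at each level, and how far does the number differ between them? What reaction energy stands beside it at each level?

What follows is electronic energy at B3LYP-D3(BJ)/def2-SVP in the gas phase, with each barrier counted from the reactant at its lowest located minimum, wherever nothing else is named. The calculation gives a 42.8 kcal/mol barrier at B3LYP-D3(BJ)/def2-SVP in the gas phase, in electronic energy, above the reactant at its lowest located minimum for the passage of H5 from C5 to C2. The step as a whole carries an 11.2 kcal/mol reaction energy at B3LYP-D3(BJ)/def2-SVP in the gas phase, in electronic energy, between the reactant and the product, each at its lowest located minimum.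

Take the basis set next, leaving the functional as it stands. Single points on the optimised structures yield a 43.1 kcal/mol barrier at B3LYP-D3(BJ)/def2-TZVP//B3LYP-D3(BJ)/def2-SVP in the gas phase, in electronic energy, above the reactant at its lowest located minimum. For the step as a whole they yield a 10.4 kcal/mol reaction energy at B3LYP-D3(BJ)/def2-TZVP//B3LYP-D3(BJ)/def2-SVP in the gas phase, in electronic energy, between the reactant and the product, each at its lowest located minimum. Set against B3LYP-D3(BJ)/def2-SVP, B3LYP-D3(BJ)/def2-TZVP//B3LYP-D3(BJ)/def2-SVP moves the barrier, counted from the reactant at its lowest located minimum, by 0.3 kcal/mol: the two values count as about the same; both barriers are in electronic energy in the gas phase.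

Now a second functional, with the basis set of the original optimisation retained. Its single points return a 42.7 kcal/mol barrier at ωB97X-D/def2-SVP//B3LYP-D3(BJ)/def2-SVP in the gas phase, in electronic energy, above the reactant at its lowest located minimum. The step as a whole comes to an 8.8 kcal/mol reaction energy at ωB97X-D/def2-SVP//B3LYP-D3(BJ)/def2-SVP in the gas phase, in electronic energy, between the reactant and the product, each at its lowest located minimum. Set against B3LYP-D3(BJ)/def2-SVP, ωB97X-D/def2-SVP//B3LYP-D3(BJ)/def2-SVP moves the barrier, counted from the reactant at its lowest located minimum, by 0.1 kcal/mol: the two values count as about the same; both barriers are in electronic energy in the gas phase.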